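Which number is "the barrier" of this step, when one saddle point can be quoted in several ways?

Let us start from the drawing, before any energy: `[cH:2]1[cH:6][cH:11][n:8][n:7][cH:9]1.CS[CH:4]=[CH2:1]>>CS[C@@H:4]1[C@H:9]2[CH:2]=[CH:6][C@H:11]([N:8]=[N:7]2)[CH2:1]1`. On the left stands `[cH:2]1[cH:6][cH:11][n:8][n:7][cH:9]1`, a six-membered ring with two adjacent nitrogens. N7 is bonded to C9 and N8 to C11, so each of these two ring carbons sits next to a nitrogen and carries one hydrogen. C2 and C6 link C9 and C11 along the other side of the ring. The partner `[CH2:1]=[CH:4]SC` has a methylthio group on C4, while C1 is a bare methylene end. On the right, C11-C1 is a new bond and C9-C4 is a new bond. N8-N7 rises to a double bond, C2-C6 rises to a double bond, and C1-C4 drops to a single bond.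

The step drawn here, read from left to right, is a Diels-Alder reaction of an azine with an alkene or allene.

Your question now splits into smaller ones. How high is the saddle point above the separated molecules? Does that height change with the kind of energy, the level or the medium? And where does the step end?

Here the level is ωB97M-V/def2-TZVP//B3LYP-D3(BJ)/def2-SVP in the gas phase, energies are told in electronic energy and a barrier is measured from the separated molecules, save where something else is named. The reference figure for this step is a barrier of 28.6 kcal/mol above the separated molecules, in electronic energy at ωB97M-V/def2-TZVP//B3LYP-D3(BJ)/def2-SVP in the gas phase.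

Now walk through the kinds of energy, one at a time, on this same saddle point. The next kind along gives a barrier of 29.9 kcal/mol above the separated molecules, in electronic energy with zero-point energy at ωB97M-V/def2-TZVP//B3LYP-D3(BJ)/def2-SVP in the gas phase. After that comes a barrier of 29.2 kcal/mol above the separated molecules, in enthalpy at ωB97M-V/def2-TZVP//B3LYP-D3(BJ)/def2-SVP in the gas phase. Free energy opens with a barrier of 42.4 kcal/mol above the separated molecules, in free energy (harmonic, 1 atm) at ωB97M-V/def2-TZVP//B3LYP-D3(BJ)/def2-SVP in the gas phase. A separate treatment of the low modes brings a barrier of 42.8 kcal/mol above the separated molecules, in free energy (low modes after Grimme, 1 atm) at ωB97M-V/def2-TZVP//B3LYP-D3(BJ)/def2-SVP in the gas phase. The standard state of a free energy for dissolved molecules is the reference concentration at which each species is taken to stand when that free energy is quoted. The other standard state brings a barrier of 40.5 kcal/mol above the separated molecules, in free energy (harmonic, 1 M) at ωB97M-V/def2-TZVP//B3LYP-D3(BJ)/def2-SVP in the gas phase. Paired with the low modes after Grimme, it brings a barrier of 40.9 kcal/mol above the separated molecules, in free energy (low modes after Grimme, 1 M) at ωB97M-V/def2-TZVP//B3LYP-D3(BJ)/def2-SVP in the gas phase.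

Next, keep the structures and change only the method used for the energy. Level after level on the same structures (the saddle point and the minima on both sides, from B3LYP-D3(BJ)/def2-SVP), the barrier in electronic energy above the separated molecules in the gas phase reads 24.7 kcal/mol at B3LYP-D3(BJ)/def2-SVP, 24.8 kcal/mol at M06-2X/6-31G(d), 27.7 kcal/mol at ωB97X-D/def2-SVP, 31.4 kcal/mol at ωB97X-D/def2-TZVP and 28.6 kcal/mol at ωB97M-V/def2-TZVP. Each of these can be set against the level that produced the geometry. There, going from B3LYP-D3(BJ)/def2-SVP to M06-2X/6-31G(d)//B3LYP-D3(BJ)/def2-SVP, in electronic energy in the gas phase, moves the barrier, counted from the separated molecules, by 0.1 kcal/mol: the two values count as about the same. Next, going from B3LYP-D3(BJ)/def2-SVP to ωB97X-D/def2-SVP//B3LYP-D3(BJ)/def2-SVP, in electronic energy in the gas phase, raises the barrier, counted from the separated molecules, by 3.0 kcal/mol. Finally, going from B3LYP-D3(BJ)/def2-SVP to ωB97X-D/def2-TZVP//B3LYP-D3(BJ)/def2-SVP, in electronic energy in the gas phase, raises the barrier, counted from the separated molecules, by 6.7 kcal/mol.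

Continuum solvent comes last. At B3LYP-D3(BJ)/def2-SVP, in electronic energy, a conductor-like polarizable continuum model of toluene in place of the gas phase raises the barrier, counted from the separated molecules, by 1.2 kcal/mol. Turning to a second solvent, at B3LYP-D3(BJ)/def2-SVP, in electronic energy, a conductor-like polarizable continuum model of acetonitrile in place of the gas phase raises the barrier, counted from the separated molecules, by 2.1 kcal/mol. Then, at B3LYP-D3(BJ)/def2-SVP, in electronic energy, the SMD (solvation model based on density) continuum model of acetonitrile in place of the gas phase raises the barrier, counted from the separated molecules, by 1.7 kcal/mol.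

Now to where the step leads. The path ends with a reaction energy that comes to 1.2 kcal/mol between the minima at the two ends of the path, in electronic energy at B3LYP-D3(BJ)/def2-SVP in the gas phase. Its two minima also show a reaction energy that comes to -4.8 kcal/mol between the minima at the two ends of the path, in electronic energy at ωB97M-V/def2-TZVP//B3LYP-D3(BJ)/def2-SVP in the gas phase.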